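Which bonds change in the step `C[C:1](=[O:7])/[CH:3]=[C:2](/c1ccccc1)[CH3:6]>>C/[C:1]([OH:7])=[CH:3]/[C:2](c1ccccc1)=[CH2:6]`, and what barrier does the calculation find for it? The bond to be made is H6-O7 and the bond to be broken is H6-C6. As drawn, from left to right, this step is a [1,5] sigmatropic shift of hydrogen from a methyl group, cis to the carbonyl group, to the oxygen of an enone or enal, giving a dienol. In the reactant, C1 is the carbonyl carbon: it bears a methyl group, is doubly bonded to O7 and is singly bonded to C3. C3 carries one hydrogen and is doubly bonded to C2. C2 bears a phenyl group and the methyl carbon C6, and H6 is one of the three hydrogens on C6. The chain of C6, C2, C3, C1 and O7 links the two ends of the shift. C1-O7 drops to a single bond, C3-C1 rises to a double bond, C2-C3 drops to a single bond, and C6-C2 rises to a double bond. The product has a hydroxyl group on C1, formed by O7 and H6, and a methylene end, C6, on C2. Barriers from the reactant at its lowest located minimum, in electronic energy, in the gas phase, on geometries optimised at B3LYP-D3(BJ)/def2-SVP. This step's barrier is 26.5 kcal/mol at B3LYP/def2-SVP and 26.2 kcal/mol at B3LYP-D3(BJ)/def2-SVP: it moves by -0.3 kcal/mol. In its class 225 steps are computed alike, median move -0.3 kcal/mol; the middle eight tenths reach from -0.6 kcal/mol to +0.2 kcal/mol: this step lies inside that span. The class's median move, -0.3 kcal/mol, is slight, and the allowance is what counts; for a next step computed alike, put the B3LYP-D3(BJ)/def2-SVP barrier at the B3LYP/def2-SVP barrier plus the class's median, allowance 0.5 kcal/mol: it held in eight of ten or more of these steps. Taken as it is, this step's barrier at B3LYP/def2-SVP misses the one at B3LYP-D3(BJ)/def2-SVP by 0.3 kcal/mol; after the median is added the sum, 26.2 kcal/mol, stands 0.0 kcal/mol away, within the allowance. The 225 steps counted include this step.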